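Let us start with the groups, and here is the step as drawn: `COc1ccccc1[C:8]1=[C:9](C)[CH2:3][S:2](=O)(=O)[CH2:4]1>>COc1ccccc1[C:8]([C:9](C)=[CH2:3])=[CH2:4].O=[S:2]=O`. An ortho-methoxyphenyl group sits on C8 and a methyl group on C9, while C3 and C4 each carry two hydrogens and no substituent. The step drawn here, read from left to right, is a cheletropic loss of sulfur dioxide from a 3-sulfolene to a diene. What is the molecule on the left? It is a five-membered ring made of S2, C3, C9, C8 and C4, with a double bond between C8 and C9 and two oxygen atoms on S2. What stands on the right? You have two separate molecules: an open-chain diene in which C3 and C4 are the methylene ends, and sulfur dioxide, which is S2 with its two oxygen atoms and no carbon attached. Which bonds are gone? C3-S2 breaks and C4-S2 breaks. What is new on the product side? C3-C9 rises to a double bond, C8-C4 rises to a double bond, and C9-C8 drops to a single bond. Are the two carbons bonded to sulfur alike? They differ as drawn: C3 is bonded to C9, the carbon with the methyl group, and C4 is bonded to C8, the carbon with the aryl group.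

The class is one in which one molecule becomes two; both reaction energies are taken between the separate, relaxed molecules of the two sides, the reactant side's energy being taken off the product side's; geometries, harmonic frequencies and energies are all computed at B3LYP-D3(BJ)/def2-SVP in the gas phase; free energies are for ideal gases at 298.15 K, each species at 1 atm. The electronic reaction energy of this step, 12.3 kcal/mol, becomes -3.9 kcal/mol in free energy: the correction amounts to -16.2 kcal/mol. By itself the entropy term is -13.7 kcal/mol: each of the two products has translation and rotation of its own, where the one reactant had a single share; zero-point energy and thermal enthalpy make up the other -2.5 kcal/mol of the correction. Class aside, over 8,144 computed steps in which one molecule becomes two, none larger than 24 non-hydrogen atoms, around a median of -15.1 kcal/mol, four in five of the corrections lie from -17.1 kcal/mol to -13.3 kcal/mol; for a similar step of a class not counted here: take 15.1 kcal/mol off its electronic reaction energy; margin 2.0 kcal/mol. The margin is too narrow for some kinds of splitting, though, which take off about 18 kcal/mol. The 493 steps counted for this class have their median correction at -16.5 kcal/mol, and four in five of the corrections lie between -17.4 kcal/mol and -15.9 kcal/mol; this step's own correction lies inside that range. The reaction energy in free energy of a further step of this class is estimated by its electronic reaction energy less 16.5 kcal/mol, the margin being 0.9 kcal/mol (how far that range reaches from its median); the two margins come from how far the corrections scatter; the error of the level itself is in neither. The coarser rule, worked on this step, gives -2.8 kcal/mol where the calculation has -3.9 kcal/mol: 1.1 kcal/mol apart, inside the coarser rule's margin of 2.0 kcal/mol. Worked with the class's median, 12.3 kcal/mol less 16.5 kcal/mol comes to -4.2 kcal/mol, 0.3 kcal/mol from the computed -3.9 kcal/mol, inside the class's margin of 0.9 kcal/mol; on this step the class's rule is the closer of the two. This step's electronic reaction energy is better taken from ωB97M-V/def2-TZVP, which on the same geometries gives +21.3 kcal/mol. In free energy that makes +5.1 kcal/mol, which is uphill, not downhill.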